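Notes to self on this step: `CCC(=O)[C:3]1=[CH:4][C:9](=O)[C@@H:7]1Cl>>CCC(=O)/[C:3]([CH:4]=[C:9]=O)=[CH:7]\Cl`. Reading the drawing: C7 carries a chlorine and a hydrogen, and its ring neighbour C9 is a carbonyl carbon. C3, the other ring neighbour of C7, carries a propanoyl side chain, and C4 carries a hydrogen. As drawn, from left to right, this step is an electrocyclic ring opening of a cyclobutenone to a vinylketene.

The reactant is a four-membered carbon ring with one ketone and one double bond in the ring, and the side chain on that double bond brings a second ketone. The product has no ring: it is an open chain with a ketene at one end and a chlorine-bearing alkene carbon at the other, and the propanoyl side chain sits on the branching carbon between them. C9-C7 breaks, and it is the one bond that is gone; no pair of atoms is newly joined on the product side. C3-C7 rises to a double bond. C9-C4 rises to a double bond. C9 ends up doubly bonded to both C4 and its oxygen. C4-C3 drops to a single bond. C7 is a stereocentre on the reactant side and an alkene carbon on the product side.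

By reaction energy is meant the difference between the reactant and the product, each at its lowest located minimum; only the level of the energy changes: the geometries are those of B3LYP-D3(BJ)/def2-SVP; the comparison is of electronic energies in the gas phase. This step's reaction energy is -4.5 kcal/mol at B3LYP-D3(BJ)/def2-SVP and -0.5 kcal/mol at ωB97M-V/def2-TZVP: the reaction energy shifts by +4.0 kcal/mol. Over 919 counted steps of this class, the shift has its median at +2.6 kcal/mol; +1.2 kcal/mol to +4.1 kcal/mol holds eight of ten; this step is among those counted and lies inside that span. As to a further step of the class, the reaction energy at ωB97M-V/def2-TZVP is estimated as the one at B3LYP-D3(BJ)/def2-SVP plus 2.6 kcal/mol, with a margin of 1.5 kcal/mol (how far the span above reaches from its median); the margin tells how well the one level can stand in for the other in this class, not how accurate either is. Applied to this step, the rule turns -4.5 kcal/mol into -1.9 kcal/mol (plus 2.6 kcal/mol), where ωB97M-V/def2-TZVP gives -0.5 kcal/mol; the difference, 1.4 kcal/mol, is inside the margin.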